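`C/[N+:6]([CH2-:8])=[CH:4]/C.C[C:9](C)=[CH:3]CC#N`

Let us begin with what stays put on the board. In both reactions the same dipole, `[CH2-:8]/[N+:6](C)=[CH:4]\C`, meets an alkene with two methyl groups on C9. N6 is the dipole's middle atom, with C4 and C8 at its ends, a formal plus on N6 and a formal minus on C8. Two bonds form, C4-C3 and C8-C9, and they close a ring of five atoms. C3-C9 drops to a single bond and C4-N6 drops to a single bond.

We write the cyanomethyl member out in full: `C/[N+:6]([CH2-:8])=[CH:4]/C.C[C:9](C)=[CH:3]CC#N>>C[N:6]1[CH2:8][C:9](C)(C)[C@H:3](CC#N)[C@@H:4]1C`. The trifluoromethyl member looks like this: `C/[N+:6]([CH2-:8])=[CH:4]/C.C[C:9](C)=[CH:3]C(F)(F)F>>C[N:6]1[CH2:8][C:9](C)(C)[C@@H:3](C(F)(F)F)[C@H:4]1C`. One thing differs, the group on C3. It is cyanomethyl in one member and trifluoromethyl in the other. It sits directly on a reacting atom, an alkene carbon that gains the bond to C4. What does this swap do to the barrier? How far has each new bond come at the transition state, and what do the charges on the two alkene carbons look like?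

We settle the convention on the board: unless the sentence names something else, read every energy as electronic energy at ωB97M-V/def2-TZVP on geometries from B3LYP-D3(BJ)/def2-SVP in the gas phase and every barrier as measured from the separated molecules. Now the swap itself: from the trifluoromethyl member to the cyanomethyl member the barrier in electronic energy above the separated molecules at ωB97M-V/def2-TZVP//B3LYP-D3(BJ)/def2-SVP in the gas phase goes up by 1.5 kcal/mol, from 2.8 kcal/mol to 4.3 kcal/mol.

We turn to the exo transition state of each member. For the electrons we also need a convention: charges are IAO charges and bond orders are Wiberg bond orders in the IAO basis, at B3LYP-D3(BJ)/def2-SVP. As for the position on the path, the transition state is early in both members. The group stands on C3. We take C4-C3, then C8-C9, the bond at the other alkene carbon. How far has each come, and does the swap touch the charge on C8? The two members are about the same in the share of its change in bond order that C4-C3 has made, the share of its change in bond order that C8-C9 has made and the charge on C8, all at the transition state. Within the cyanomethyl member, C8-C9 and C4-C3 are about equally far along at the transition state of the cyanomethyl member.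

Now the alkene carbons, each in turn. On C3, the atom that carries the group, the charge on C3 at the transition state of the cyanomethyl member, -0.19 e, is more positive than that at the transition state of the trifluoromethyl member, -0.28 e. On C9, the other alkene carbon, the charge on C9 at the transition state of the trifluoromethyl member, 0.04 e, is more positive than that at the transition state of the cyanomethyl member, 0.01 e.

Where does the step end? With the ring closed, the reaction energy in electronic energy between the separate, relaxed molecules of the two sides at ωB97M-V/def2-TZVP//B3LYP-D3(BJ)/def2-SVP in the gas phase for the trifluoromethyl member, -69.5 kcal/mol, and that for the cyanomethyl member, -69.9 kcal/mol, are about the same. We put a second pair of barriers on the board: the barrier in electronic energy above the separated molecules at B3LYP-D3(BJ)/def2-SVP in the gas phase for the cyanomethyl member, 0.4 kcal/mol, is higher than that for the trifluoromethyl member, -2.1 kcal/mol.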